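Let us look at what stands on the reacting atoms in `CC[N:5]=[N+:6]=[N-:7].COC(=O)C[C:4]#[CH:8]>>CC[n:5]1[n:6][n:7][c:4](CC(=O)OC)[cH:8]1`. N5 carries the ethyl group, N6 carries the formal positive charge, and N7, the end atom of the azide, carries the formal negative charge. On the alkyne, C8 carries a hydrogen, and C4 carries a methylene group with the ester group on it. Two bonds form, N5-C8 and N7-C4, and the product as drawn has a ring of five atoms.

As drawn, from left to right, this step is a 1,3-dipolar cycloaddition of an azide to an alkyne.

We take the saddle point and the minima on both sides as optimised at B3LYP-D3(BJ)/def2-SVP in gas phase. At that saddle point the reacting atoms form a ring of five atoms. Every other level we look at today is a single point on those geometries. Two questions are open on the board. How high does the saddle point stand above the separated molecules? And how far does that number differ from one level to the next?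

To fix our terms, here the level is B3LYP-D3(BJ)/def2-SVP in the gas phase, energies are told in electronic energy and a barrier is measured from the separated molecules, save where something else is named. Onto the board goes a barrier that comes to 13.9 kcal/mol above the separated molecules, in electronic energy at B3LYP-D3(BJ)/def2-SVP in the gas phase. For the step as a whole we write down a -78.4 kcal/mol reaction energy between the separate, relaxed molecules of the two sides, in electronic energy at B3LYP-D3(BJ)/def2-SVP in the gas phase.

Now we keep those structures and ask what B3LYP/def2-SVP makes of them. Here the calculation arrives at a barrier that comes to 19.2 kcal/mol above the separated molecules, in electronic energy at B3LYP/def2-SVP//B3LYP-D3(BJ)/def2-SVP in the gas phase. The step as a whole carries a -73.0 kcal/mol reaction energy between the separate, relaxed molecules of the two sides, in electronic energy at B3LYP/def2-SVP//B3LYP-D3(BJ)/def2-SVP in the gas phase. From B3LYP-D3(BJ)/def2-SVP to B3LYP/def2-SVP//B3LYP-D3(BJ)/def2-SVP the barrier, counted from the separated molecules, rises by 5.3 kcal/mol; both barriers are in electronic energy in the gas phase.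

Next we exchange the basis set and put the same question to B3LYP-D3(BJ)/6-31G(d). The saddle point now carries a barrier that comes to 12.9 kcal/mol above the separated molecules, in electronic energy at B3LYP-D3(BJ)/6-31G(d)//B3LYP-D3(BJ)/def2-SVP in the gas phase. For the step we note a -79.5 kcal/mol reaction energy between the separate, relaxed molecules of the two sides, in electronic energy at B3LYP-D3(BJ)/6-31G(d)//B3LYP-D3(BJ)/def2-SVP in the gas phase. From B3LYP-D3(BJ)/def2-SVP to B3LYP-D3(BJ)/6-31G(d)//B3LYP-D3(BJ)/def2-SVP the barrier, counted from the separated molecules, moves by 1.0 kcal/mol: the two values count as about the same; both barriers are in electronic energy in the gas phase.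

Two levels with other functionals remain, and we take ωB97M-V/def2-TZVP up now. How high is the saddle point there? We write a barrier that comes to 19.3 kcal/mol above the separated molecules, in electronic energy at ωB97M-V/def2-TZVP//B3LYP-D3(BJ)/def2-SVP in the gas phase. Beside it stands a -78.4 kcal/mol reaction energy between the separate, relaxed molecules of the two sides, in electronic energy at ωB97M-V/def2-TZVP//B3LYP-D3(BJ)/def2-SVP in the gas phase. From B3LYP-D3(BJ)/def2-SVP to ωB97M-V/def2-TZVP//B3LYP-D3(BJ)/def2-SVP the barrier, counted from the separated molecules, rises by 5.4 kcal/mol; both barriers are in electronic energy in the gas phase.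

The last entry on our list for the saddle point is a barrier that comes to 21.4 kcal/mol above the separated molecules, in electronic energy at ωB97X-D/def2-TZVP//B3LYP-D3(BJ)/def2-SVP in the gas phase. For the step we add a -77.2 kcal/mol reaction energy between the separate, relaxed molecules of the two sides, in electronic energy at ωB97X-D/def2-TZVP//B3LYP-D3(BJ)/def2-SVP in the gas phase. From B3LYP-D3(BJ)/def2-SVP to ωB97X-D/def2-TZVP//B3LYP-D3(BJ)/def2-SVP the barrier, counted from the separated molecules, rises by 7.5 kcal/mol; both barriers are in electronic energy in the gas phase.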